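Student: How do these two molecules join, and how far has each new bond come when the barrier is reached?

Tutor: Start with the groups in the drawing: `O=[C:7]=[C:4](c1ncco1)c1ncco1.CO[C:6]#[CH:2]>>CO[C:6]1=[CH:2][C:4](c2ncco2)(c2ncco2)[C:7]1=O`. Partner A is `O=[C:7]=[C:4](c1ncco1)c1ncco1`, which bears C4 and C7, and partner B is `[CH:2]#[C:6]OC`, which bears C2 and C6. C4 carries two identical rings and is doubly bonded to C7, which also holds the carbonyl oxygen. Each of those rings has five atoms, among them one nitrogen and one oxygen. C6 carries the methoxy group, C2 carries a hydrogen, and a triple bond joins the two. As drawn, from left to right, this step is a [2+2] cycloaddition of a ketene with an alkyne to a cyclobutenone. Two bonds form, C4-C2 and C7-C6. In the product, C4-C7 is a single bond and C6-C2 a double bond. A ring of four carbon atoms closes. Do the two new bonds arrive in step, which partner supplies the electrons, and how high is the climb?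

How long are the new bonds at the saddle point? The optimised structure has C4-C2 at 2.73 Å and C7-C6 at 1.71 Å at the transition state. The product has C4-C2 at 1.54 Å at the product end of the path and C7-C6 at 1.49 Å. By bond order is meant the Wiberg bond order in the IAO basis, by charge the IAO charge, at B3LYP-D3(BJ)/def2-SVP. Which bond has come further? The bond order of C4-C2 at the transition state, 0.13, is smaller than that of C7-C6, 0.59, and C7-C6 is further along than C4-C2 at the transition state. Counted as progress, C4-C2 has made 14% of its change in bond order at the transition state, while C7-C6 has made 59% of its change in bond order. Where does this place the transition state between reactant and product? The two forming bonds have made 36% of their change in bond order on average, and this is an early transition state.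

Which partner gives electrons? Partner B has given up 0.29 e of charge at the transition state, and partner A has taken up 0.29 e of charge at the transition state. Among the frontier orbitals, the gap from the HOMO of partner A to the LUMO of partner B at B3LYP-D3(BJ)/def2-SVP, 7.3 eV, is larger than the gap from the HOMO of partner B to the LUMO of partner A at B3LYP-D3(BJ)/def2-SVP, 4.7 eV.

Now the energy. Unless something else is named, barriers are counted from the complex of the two partners and given in electronic energy, in the gas phase, at ωB97X-D/def2-TZVP//B3LYP-D3(BJ)/def2-SVP. How high is the climb? The calculation gives a barrier of 26.5 kcal/mol at ωB97X-D/def2-TZVP//B3LYP-D3(BJ)/def2-SVP in the gas phase, in electronic energy, above the complex of the two partners. What does bending each partner into shape cost? The electronic distortion energy of partner B at B3LYP-D3(BJ)/def2-SVP in the gas phase, 10.2 kcal/mol, is smaller than that of partner A, 31.7 kcal/mol. And where does the step end? It ends with a reaction energy of -42.5 kcal/mol at ωB97X-D/def2-TZVP//B3LYP-D3(BJ)/def2-SVP in the gas phase, in electronic energy, between the minima at the two ends of the path.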